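`O=[C:2]=[N:1]C[CH:5]=[CH2:3]`

In a ring of four atoms at the saddle point, N1, C2, C3 and C5, the bonds of this step change: `O=[C:2]=[N:1]C[CH:5]=[CH2:3]>>O=[C:2]1[N:1]2C[CH:5]2[CH2:3]1`. This step is classed by the bonds that change in it: a carbon-carbon bond forms, a carbon-nitrogen bond forms, a carbon-carbon double bond becomes a single bond and a carbon-nitrogen double bond becomes a single bond; the other members are steps that start from one molecule, taken from a public data set and computed anew, that share this pattern. The class takes in which changing bonds share an atom and leaves out all else in a structure; in size the members go up to 9 non-hydrogen atoms.

The reactant is allyl isocyanate, a single open chain. At one end stands the isocyanate group, with C2 in the middle, doubly bonded to N1 on one side and to its oxygen on the other. N1 carries a methylene group, and that methylene links it to the alkene, whose inner carbon C5 bears one hydrogen and whose terminal carbon C3 bears two. N1 and C5 are joined through that one methylene carbon. C3-C2 forms, joining the terminal alkene carbon to the isocyanate carbon. C5-N1 forms, joining the inner alkene carbon to the nitrogen. C5-C3 drops to a single bond, and N1-C2 drops to a single bond. The product is a bicycle: a lactam ring through N1, C2, C3 and C5, fused along the new C5-N1 bond to a three-membered ring closed by the methylene carbon. N1 now bears three single bonds, C2 is a carbonyl carbon between N1 and C3, C3 is a methylene group, and C5 keeps its hydrogen.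

The two barriers told here count from the minimum at the reactant end of the path; in this class one molecule passes through the saddle point; all at B3LYP-D3(BJ)/def2-SVP in the gas phase, the geometries and harmonic frequencies too. To the electronic barrier is added the change in zero-point energy, the energy that a molecule's vibrations keep even at absolute zero. The electronic barrier of this step, 55.1 kcal/mol, becomes 54.6 kcal/mol with zero-point energy: the correction amounts to -0.5 kcal/mol. In the 77 steps counted for this class the median correction is -1.9 kcal/mol, four in five from -2.8 kcal/mol to -0.5 kcal/mol; this step's correction lies at the upper end of that range. The rule to carry over: electronic barrier less 1.9 kcal/mol gives the barrier with zero-point energy, within 1.4 kcal/mol for at least four in five counted steps. The rule's answer for this step is 53.2 kcal/mol, the calculated barrier 54.6 kcal/mol; they part by 1.4 kcal/mol: inside the margin.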